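`FC(F)(F)[C:3](=[NH:1])[O:9][CH2:8]/[CH:7]=[CH:6]/c1ccco1`

A trifluoromethyl group sits on C3 of `FC(F)(F)[C:3](=[NH:1])[O:9][CH2:8]/[CH:7]=[CH:6]/c1ccco1`, an allyl trifluoroacetimidate. Besides that group, C3 carries a double bond to N1, which bears one hydrogen, and a single bond to O9. O9 leads to the methylene carbon C8, and C8 is joined to C7. C7 and C6 share the double bond of the allyl part, and each of them bears one hydrogen. C6, the far end of the allyl part, also carries a furan ring, attached through the ring carbon next to the furan oxygen. In the reaction, N1-C6 forms and O9-C8 breaks, so the allyl part leaves O9 and is bound to N1 through its other end, C6. C3-O9 rises to a double bond and N1-C3 drops to a single bond. C7-C6 drops to a single bond and C8-C7 rises to a double bond. The six atoms N1, C3, O9, C8, C7 and C6 form the ring of the saddle point, and its shape is a chair. The product, `FC(F)(F)[C:3]([NH:1][C@@H:6](c1ccco1)[CH:7]=[CH2:8])=[O:9]`, is a trifluoroacetamide: C3 is now a carbonyl carbon, N1 is an amide nitrogen, and C6 is a stereocentre bearing N1 and a vinyl group made of C7 and C8.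

For this reaction's class there is a card (the numbers of one class's reactions, counted together), made from 39 reactions that we computed ourselves; as drawn, each is a [3,3]-sigmatropic rearrangement of an allylic imidate to an amide (the Overman type); all of them start from an allyl trifluoroacetimidate with an (E) aryl or hetaryl group, or a (Z) aryl or hetaryl group on the far end carbon of the allyl part, or an allyl trichloroacetimidate with an (E) aryl or hetaryl group on the far end carbon of the allyl part; where a reaction has more than one path, the card counts the one that passes through a chair-shaped saddle point. Energies are electronic energies at ωB97M-V/def2-TZVP//B3LYP-D3(BJ)/def2-SVP in the gas phase; a barrier counts from the minimum at the reactant end of the path. 32.5 kcal/mol is the card's median barrier, and 28.1 kcal/mol to 35.8 kcal/mol holds eight of ten of its barriers. Estimating each member by the median of all the others gives a mean absolute error of 3.2 kcal/mol, and 10% of the members come out within two kcal/mol. The other members' median gives this reaction 32.3 kcal/mol. 35.9 kcal/mol is the barrier from this reaction's own calculation. Of the card's barriers eight in ten fill a range, and this one lies at its upper edge, within 0.1 kcal/mol of that end. By 3.6 kcal/mol the estimate is too low: a miss about as large as the card's mean error, 3.2 kcal/mol. At the saddle point, for N1-C6 eight of ten of the card's reactions have 2.23 Å to 2.30 Å, the card estimates 2.26 Å, and the calculation gives 2.30 Å; for O9-C8 eight of ten of the card's reactions have 2.05 Å to 2.11 Å, the card estimates 2.07 Å, and the calculation gives 2.14 Å.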